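As drawn, the methyl member `[H]/N=[C:6](/C)[C:1](=C)[N:2]=[CH2:8]` and the hydrogen member `[H]/N=[CH:6]\[C:1](=C)[N:2]=[CH2:8]` share one skeleton. C1 carries a terminal methylene group, the imine carbon C6 and the nitrogen N2, and N2 is doubly bonded to the methylene carbon C8. In the step `[H]/N=[C:6](/C)[C:1](=C)[N:2]=[CH2:8]>>[H]/N=[C:6](/C)[N+:2](=[CH2:8])[C-:1]=C` the imine carbon moves from C1 to N2: C1-C6 breaks and C6-N2 forms, the three atoms making a ring of three atoms at the transition state. The product is drawn with a positive formal charge on N2 and a negative one on C1. The single change sits on C6, the migrating atom itself, which takes part in both bonds that change.

The forecaster reasoned that a methyl group on the imine carbon would stabilise the conjugated reactant a little. It reasoned that this conjugation would be largely gone once C6 bridges C1 and N2, and that the methyl group would then only be in the way in a tight three-centre arrangement. The forecaster judged the migrating carbon to be close to neutral, so that the donor character of the methyl group should give nothing back. The forecaster therefore expected the hydrogen member to have the lower barrier, and it thought the gap would be small.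

For the energies that follow, barriers are counted from the minimum at the reactant end of the path; unless something else is named they are given in electronic energy, in the gas phase, at ωB97M-V/def2-TZVP//B3LYP-D3(BJ)/def2-SVP. On the order of the two barriers, the blind forecast that the hydrogen member would have the lower barrier does not hold: the barrier in electronic energy above the minimum at the reactant end of the path at ωB97M-V/def2-TZVP//B3LYP-D3(BJ)/def2-SVP in the gas phase for the methyl member, 80.4 kcal/mol, is lower than that for the hydrogen member, 82.1 kcal/mol. From one member to the other, the barrier in electronic energy above the minimum at the reactant end of the path at ωB97M-V/def2-TZVP//B3LYP-D3(BJ)/def2-SVP in the gas phase of the methyl member lies 1.7 kcal/mol below that of the hydrogen member. The blind forecast of 1.5 kcal/mol for the gap by which the hydrogen member would lie below the other, both barriers taken in electronic energy above the minimum at the reactant end of the path at ωB97M-V/def2-TZVP//B3LYP-D3(BJ)/def2-SVP in the gas phase, came out 3.2 kcal/mol too large.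

The transition states can then be set side by side, bond by bond. The breaking bond ties C6 to its old partner, and in the optimised structures C1-C6 at the transition state of the hydrogen member, 1.85 Å, is shorter than that bond at the transition state of the methyl member, 1.94 Å. For the bond to the new partner, C6-N2 at the transition state of the methyl member, 1.69 Å, is longer than that bond at the transition state of the hydrogen member, 1.63 Å. How far each bond has come is a separate question from its length; bond orders are Wiberg bond orders in the IAO basis, at B3LYP-D3(BJ)/def2-SVP. By that count the two members are about the same in the share of its change in bond order that C6-N2 has made and the share of its change in bond order that C1-C6 has made, all at the transition state, and C6-N2 and C1-C6 are about equally far along at the transition state of the methyl member. As to the place of the saddle point on the path, the transition state is late in both members. At the product end, the reaction energy in electronic energy between the minima at the two ends of the path at ωB97M-V/def2-TZVP//B3LYP-D3(BJ)/def2-SVP in the gas phase for the hydrogen member, 59.6 kcal/mol, is higher than that for the methyl member, 55.6 kcal/mol.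

Which length at the transition state goes with the lower barrier?

In this pair the lower barrier in electronic energy above the minimum at the reactant end of the path at ωB97M-V/def2-TZVP//B3LYP-D3(BJ)/def2-SVP in the gas phase goes with the longer C1-C6 distance at the transition state.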